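Bonds to make and break in `N#C[C:9]#[CH:6].C[S:7][OH:4]>>C[S@:7]([C:9](C#N)=[CH2:6])=[O:4]`: O4-H4 breaks and H4 lands on C6 in the new C6-H4 bond, and S7 bonds to C9 in the new C9-S7 bond. The alkyne is cyanoacetylene: C6 is the terminal carbon with its own hydrogen, and C9 is the inner alkyne carbon, carrying the cyano group. The other molecule is methanesulfenic acid, with a methyl group on S7, S7 bonded to O4, and O4 holding H4. On the alkyne side, C6-C9 drops to a double bond. On the sulfur side, S7-O4 rises to a double bond. What's new in the product: C6 is a methylene end with two hydrogens, C9 bears sulfur beside the cyano group, and S7 is a sulfoxide sulfur bearing the oxygen, the methyl group and the vinyl carbon.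

We have computed 38 reactions of this reaction's class ourselves and counted them into a card (the numbers of one class's reactions, counted together); as drawn, each of them is a syn addition of a sulfenic acid to an alkyne over five centres, giving the vinyl sulfoxide; these reactions all pair ethyne or a terminal alkyne with methanesulfenic acid or another sulfenic acid; their size: 5 to 9 non-hydrogen atoms in all. From member to member of the card the group on the triple bond and the group on the sulfur of a sulfenic acid change. Measured from the separated molecules, every barrier here is an electronic energy at ωB97M-V/def2-TZVP//B3LYP-D3(BJ)/def2-SVP in the gas phase. The card's barriers have a median of 13.2 kcal/mol; eight of ten lie between 8.6 kcal/mol and 15.7 kcal/mol. For a member left out, the estimate by the others' median lies 1.9 kcal/mol from its calculated barrier on the mean; it comes within two kcal/mol for 61% of the members. For this reaction the estimate, the median of the other members, is 13.2 kcal/mol. Computed, this reaction's barrier comes to 11.1 kcal/mol. The range of eight in ten of the card's barriers has this one inside it. Estimate and calculation lie 2.1 kcal/mol apart, the estimate too high; on the mean the card errs by 1.9 kcal/mol, so this miss is about as large. At the saddle point, C6-H4 spans 1.43 Å to 1.59 Å over the card's middle eight tenths, is estimated at 1.45 Å and calculated at 1.50 Å; C9-S7 spans 2.32 Å to 2.42 Å over the card's middle eight tenths, is estimated at 2.38 Å and calculated at 2.39 Å; O4-H4 spans 1.08 Å to 1.17 Å over the card's middle eight tenths, is estimated at 1.16 Å and calculated at 1.12 Å.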